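`Br[c:5]1[cH:1][cH:2]o[cH:6]1.C[C:4]([N+](=O)[O-])=[CH2:8]`

A single group separates these two reactions: the substituent on C4 of the alkene partner, a nitro group in `[CH2:8]=[C:4](C)[N+](=O)[O-]` and a formyl group in `[CH2:8]=[C:4](C)C=O`. The methyl group on C4, the methylene end C8 and the other partner, `Br[c:5]1[cH:1][cH:2]o[cH:6]1`, stay as they are. In each reaction C2-C4 and C6-C8 form, C1-C5 rises to a double bond and C1-C2, C5-C6 and C4-C8 drop to single bonds, giving an oxygen-bridged ring system, `C[C@@:4]1([N+](=O)[O-])[CH2:8][C@H:6]2O[C@@H:2]1[CH:1]=[C:5]2Br` for the nitro member and `C[C@@:4]1(C=O)[CH2:8][C@H:6]2O[C@@H:2]1[CH:1]=[C:5]2Br` for the formyl member. The varied group stands directly on an atom that gains a bond, and that atom is bonded to C8, the carbon of the other new bond.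

Several things are open. How far does the exchange move the barrier? Does it touch C2-C4, the bond at its own carbon, or C6-C8 one atom further on? Does the charge at C4 differ between the members? Where does each step end?

For the energies, energies are given in electronic energy at ωB97M-V/def2-TZVP//B3LYP-D3(BJ)/def2-SVP in the gas phase, unless something else is named, and a barrier is counted from the separated molecules. In the calculation, going from the formyl member to the nitro member lowers the barrier in electronic energy above the separated molecules at ωB97M-V/def2-TZVP//B3LYP-D3(BJ)/def2-SVP in the gas phase by 3.4 kcal/mol, from 20.0 kcal/mol to 16.6 kcal/mol.

The transition states come next, each with a ring of six reacting atoms and endo in shape, the formyl one also with its carbonyl group turned s-cis to the reacting C4-C8 double bond. For what follows, the charges are IAO charges and the bond orders are of Wiberg's kind, in the IAO basis, at B3LYP-D3(BJ)/def2-SVP. The bond at the carbon that bears the group is C2-C4, and the comparison for it is C6-C8. Taking the members in turn, C6-C8 is further along than C2-C4 at the transition state of the nitro member, and at the transition state of the formyl member, C6-C8 is further along than C2-C4. As for the place of the saddle point on the path, the transition state is central in both members. How evenly do the bonds change within each structure? The synchronicity at the transition state of the formyl member, 0.54, is smaller than that at the transition state of the nitro member, 0.63. C4 carries the varied group, and its charge is the next thing to compare. The charge on C4 at the transition state of the nitro member, 0.01 e, is more positive than that at the transition state of the formyl member, -0.07 e. Across the remaining quantities, the two members are about the same in the mean share of their change in bond order that the two forming bonds have made, the charge on C2, the charge on C6 and the charge on C8, all at the transition state. The step ends in the bridged adducts, and the reaction energy in electronic energy between the separate, relaxed molecules of the two sides at ωB97M-V/def2-TZVP//B3LYP-D3(BJ)/def2-SVP in the gas phase for the formyl member, -12.2 kcal/mol, is higher than that for the nitro member, -18.7 kcal/mol. Finally, the barrier in electronic energy above the separated molecules at B3LYP-D3(BJ)/def2-SVP in the gas phase for the nitro member, 11.2 kcal/mol, is lower than that for the formyl member, 14.0 kcal/mol.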